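A tert-butyl amidine is asked to fall apart into three molecules in one step: `C[CH2:5]/[C:6](N)=[N:8]\[C:7](C)(C)[CH3:4]>>C[C:7](C)=[CH2:4].C[CH3:5].N[C:6]#[N:8]`. How high is the barrier, and where between the two sides does the saddle point sit? For the convention of the answer, the level is B3LYP-D3/TZVP in the gas phase and the energies are given in electronic energy, unless something else is named; a barrier is counted from the reactant as the data set optimised it on its own. The saddle point and the energies, at B3LYP-D3/TZVP, come from the RGD1 data set, which assigned the saddle point to this reaction with a trained classifier and reports no path followed from it at a DFT level; ours, on the data set's geometries, are the bond orders and charges, at B3LYP-D3(BJ)/def2-SVP.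

Begin with the drawn structures. The reactant `C[CH2:5]/[C:6](N)=[N:8]\[C:7](C)(C)[CH3:4]` carries an ethyl group and an amino group on C6, and N8 carries the tert-butyl group through C7. The products are `[CH2:4]=[C:7](C)C`, `C[CH3:5]` and `[N:8]#[C:6]N`. To get from one side to the other, H4 has to change hands between two carbons: C4-H4 breaks and C5-H4 forms. C7-N8 breaks, which releases the four-carbon fragment. C5-C6 breaks, which releases the ethyl group with its new hydrogen. C7-C4 rises to a double bond. The carbon-nitrogen double bond of the amidine is drawn as a triple bond in the product. Counting round, the atoms H4, C4, C7, N8, C6 and C5 close a ring of six at the saddle point.

What would one say about the barrier from the structures alone? The forecaster reasoned that three single bonds give way at nearly one moment with few helpers around them. It thought that the amino group and the tertiary carbon would ease the fragmentation somewhat. It also judged that a hydrogen shift between two saturated carbons in a ring should be costly in itself. The barrier was therefore expected to exceed that of a plain retro-ene step.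

The calculation gives a barrier in electronic energy at B3LYP-D3/TZVP in the gas phase (above the reactant as the data set optimised it on its own) that comes to 93.1 kcal/mol. On the height of the barrier: the blind forecast of 62.0 kcal/mol for the barrier in electronic energy at B3LYP-D3/TZVP in the gas phase (above the reactant as the data set optimised it on its own) lies 31.1 kcal/mol under the calculated value. For the balance of the two sides the calculation gives a reaction energy of 27.6 kcal/mol in electronic energy at B3LYP-D3/TZVP in the gas phase (between the molecules of the two sides, each as the data set optimised it on its own). The way back, with three molecules meeting in one ring, has a reverse barrier in electronic energy at B3LYP-D3/TZVP in the gas phase (above the separate products, each as the data set optimised it on its own) that comes to 65.5 kcal/mol.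

Next, where does the hydrogen sit? The forecaster expected H4 to lie roughly in the middle between its two carbons. It reasoned that the breaking bond to the donor carbon should be somewhat the shorter of the two.

The saddle point shows C5-H4 at 1.49 Å at the transition state and C4-H4 at 1.28 Å. On the forming bond: the forecast of 1.46 Å for C5-H4 is 0.03 Å shorter than the calculated value and counts as a hit. On the breaking bond: the forecast of 1.38 Å for C4-H4 is 0.10 Å longer than the calculated value and counts as a hit.

For the rest of the ring, the calculation puts C7-N8 at 2.02 Å and C5-C6 at 2.39 Å.

How far has each bond changed at this one picture? A word on terms: by bond order is meant the Wiberg bond order in the IAO basis, by charge the IAO charge, at B3LYP-D3(BJ)/def2-SVP on the data set's geometries. For the hydrogen transfer, C5-H4 stands at 39% of its change in bond order at the transition state, and C4-H4 stands at 44% of its change in bond order. For the two skeletal bonds, C7-N8 stands at 61% of its change in bond order, and C5-C6 stands at 71% of its change in bond order. Setting the ethyl carbon's two bonds side by side, at the transition state, C5-C6 is further along than C5-H4. For the remaining ring bonds the calculation gives a C7-C4 bond order of 1.29 at the transition state and a C6-N8 bond order of 2.35.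

Over the whole ring, the four forming and breaking bonds have made 54% of their change in bond order on average. On the position between the two sides, the saddle point is central.

Answer: a barrier of 93.1 kcal/mol in electronic energy at B3LYP-D3/TZVP in the gas phase (above the reactant as the data set optimised it on its own); a central transition state.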